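`O=C1CC[N+:2](=[CH2:5])[N-:4]1.CC(C)O[CH:6]=[CH2:8]>>CC(C)O[C@@H:6]1[CH2:5][N:2]2CCC(=O)[N:4]2[CH2:8]1`

`O=C1CC[N+:2](=[CH2:5])[N-:4]1.CN(C)C(=O)[CH:6]=[CH2:8]>>CN(C)C(=O)[C@@H:6]1[CH2:5][N:2]2CCC(=O)[N:4]2[CH2:8]1`

The pair shown is made of two reactions of a single class: each time, from left to right as drawn, a 1,3-dipolar cycloaddition of an azomethine imine to an alkene.

Both reactions start from the same left-hand molecule, `[CH2:5]=[N+:2]1CCC(=O)[N-:4]1`, a five-membered ring holding a carbonyl group and two neighbouring nitrogens. Its ring nitrogen N2 carries a positive formal charge and a double bond to the methylene carbon C5 outside the ring, and N4 beside it carries a negative formal charge. The partner on the left is an alkene with a terminal methylene carbon, C8, and a carbon, C6, that bears one hydrogen and the varied group. The right-hand side of each reaction is one molecule: `CC(C)O[C@@H:6]1[CH2:5][N:2]2CCC(=O)[N:4]2[CH2:8]1` for the isopropoxy member, `CN(C)C(=O)[C@@H:6]1[CH2:5][N:2]2CCC(=O)[N:4]2[CH2:8]1` for the dimethylcarbamoyl member. There, C5-C6 forms and N4-C8 forms. A second five-membered ring closes this way, fused to the original ring. C5-N2 drops to a single bond, C6-C8 drops to a single bond, and the formal charges on N2 and N4 are gone. One group differs: the isopropoxy member has an isopropoxy group, attached through its oxygen, and the dimethylcarbamoyl member has a dimethylcarbamoyl group, attached through its carbonyl carbon. On the left-hand side this group stands on C6, an alkene carbon whose bonds change. On the right-hand side it stands on the same atom, now a ring carbon bonded to C5 and C8.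

At neither level is a structure relaxed again: reactants and products stand as optimised at B3LYP-D3(BJ)/def2-SVP; for both members the reaction energy is taken between the separate, relaxed molecules of the two sides, right-hand side less left-hand side; which member has the lower, that is the more negative, reaction energy is said only for differences above 1.0 kcal/mol; gas phase and electronic energy are common to the four reaction energies.

At B3LYP-D3(BJ)/def2-SVP the reaction energy of the isopropoxy member is -39.2 kcal/mol and that of the dimethylcarbamoyl member -42.5 kcal/mol: a difference of 3.3 kcal/mol, and the dimethylcarbamoyl member lies lower.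

At ωB97M-V/def2-TZVP, -41.7 kcal/mol is computed as the reaction energy of the isopropoxy member, -45.1 kcal/mol as that of the dimethylcarbamoyl member: the dimethylcarbamoyl member is lower in reaction energy by 3.4 kcal/mol.

The difference, the dimethylcarbamoyl member's reaction energy less the isopropoxy member's, is what a formal exchange would cost or give: the dimethylcarbamoyl member's reaction forwards together with the isopropoxy member's backwards.

Between B3LYP-D3(BJ)/def2-SVP and ωB97M-V/def2-TZVP the shifts in reaction energy are -2.5 kcal/mol for the isopropoxy member, -2.6 kcal/mol for the dimethylcarbamoyl member; the difference reads -3.3 kcal/mol at B3LYP-D3(BJ)/def2-SVP and -3.4 kcal/mol at ωB97M-V/def2-TZVP and so changes by 0.1 kcal/mol.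

From 303 reactions of this class 288 pairs were formed and counted: the median sizes are 2.0 kcal/mol for the shift of a reaction energy and 0.5 kcal/mol for the change of a difference; in eight pairs out of ten the change stays at 1.0 kcal/mol or less; a lower member can be named at B3LYP-D3(BJ)/def2-SVP in 200 pairs: at ωB97M-V/def2-TZVP the same member is lower in 180, the other in none, and the call is too close in 20; the pairs counted for the class include this pair.

For a pair of the class that was not counted, carry the difference at B3LYP-D3(BJ)/def2-SVP over unchanged; eight times out of ten the difference at ωB97M-V/def2-TZVP lies within 1.0 kcal/mol of that; the lower member stays the lower in 180 of 200 pairs that can be ranked; a difference changes by 0.5 kcal/mol in the median, a reaction energy on its own shifts by 2.0 kcal/mol: at least twice as much; what is measured is the change of level, not the error of either level.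

The rule, applied to this pair, misses by 0.1 kcal/mol, within the 1.0 kcal/mol allowed; the dimethylcarbamoyl member stays the lower member, at B3LYP-D3(BJ)/def2-SVP and at ωB97M-V/def2-TZVP.

How often such an estimate holds was counted on some computed cases of the class; for further cases it may hold less often.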